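Read as drawn, the two reactants each carry a chlorine on a reacting carbon. In the diene `Cl/[CH:9]=[CH:1]\[CH:8]=[CH2:3]` the chlorine sits on C9, one end of the four-carbon chain C9, C1, C8, C3; the other end, C3, is an unsubstituted methylene. In the partner `O=C/[CH:6]=[CH:7]/Cl` the double bond C7-C6 has the aldehyde group on C6 and a chlorine on C7. The product `O=C[C@H:6]1[C@@H:9](Cl)[CH:1]=[CH:8][CH2:3][C@@H:7]1Cl` is a cyclohexene. Two bonds form: C3-C7 is a new bond, and C9-C6 is a new bond. The pairing joins the chlorine-bearing C9 to the aldehyde-bearing C6, and the methylene C3 to the chlorine-bearing C7. Within the diene, C3-C8 drops to a single bond, C1-C9 drops to a single bond, and C8-C1 rises to a double bond. In the other reactant, C7-C6 drops to a single bond. In the product the three substituted ring carbons C9, C6 and C7 stand next to one another.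

At the saddle point the reacting atoms form a ring of six atoms; the diene is s-cis there and the approach is exo. This saddle point and the minima on both sides were optimised at B3LYP-D3(BJ)/def2-SVP in the gas phase, and every other level discussed below is a single point on those structures. What is at issue in this case is a narrow matter. How high is the barrier at the level of the optimisation, and what does each of the other three levels give for the same step?

For the convention, energies are given in electronic energy at B3LYP-D3(BJ)/def2-SVP in the gas phase, unless something else is named, and a barrier is counted from the separated molecules. At the level of the optimisation the saddle point corresponds to a 19.3 kcal/mol barrier in electronic energy above the separated molecules at B3LYP-D3(BJ)/def2-SVP in the gas phase. The step as a whole has a reaction energy in electronic energy between the separate, relaxed molecules of the two sides at B3LYP-D3(BJ)/def2-SVP in the gas phase that comes to -44.5 kcal/mol.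

The nearest level by name is taken next, and it yields a 19.7 kcal/mol barrier in electronic energy above the separated molecules at B3LYP-D3(BJ)/6-31G(d)//B3LYP-D3(BJ)/def2-SVP in the gas phase. As to the shift, going from B3LYP-D3(BJ)/def2-SVP to B3LYP-D3(BJ)/6-31G(d)//B3LYP-D3(BJ)/def2-SVP, in electronic energy in the gas phase, moves the barrier, counted from the separated molecules, by 0.5 kcal/mol, which counts as about the same. For the two sides of the step this level returns a reaction energy in electronic energy between the separate, relaxed molecules of the two sides at B3LYP-D3(BJ)/6-31G(d)//B3LYP-D3(BJ)/def2-SVP in the gas phase that comes to -44.4 kcal/mol.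

The third level in the sequence leads to a 30.7 kcal/mol barrier in electronic energy above the separated molecules at B3LYP/6-31G(d)//B3LYP-D3(BJ)/def2-SVP in the gas phase. Set against the level of the optimisation, going from B3LYP-D3(BJ)/def2-SVP to B3LYP/6-31G(d)//B3LYP-D3(BJ)/def2-SVP, in electronic energy in the gas phase, raises the barrier, counted from the separated molecules, by 11.4 kcal/mol. The accompanying result for the whole step is a reaction energy in electronic energy between the separate, relaxed molecules of the two sides at B3LYP/6-31G(d)//B3LYP-D3(BJ)/def2-SVP in the gas phase that comes to -34.7 kcal/mol.

The remaining level assigns the step a reaction energy in electronic energy between the separate, relaxed molecules of the two sides at PBE0-D3(BJ)/def2-SVP//B3LYP-D3(BJ)/def2-SVP in the gas phase that comes to -53.5 kcal/mol. Its single points on the same structures correspond to a 17.6 kcal/mol barrier in electronic energy above the separated molecules at PBE0-D3(BJ)/def2-SVP//B3LYP-D3(BJ)/def2-SVP in the gas phase. In this last case, going from B3LYP-D3(BJ)/def2-SVP to PBE0-D3(BJ)/def2-SVP//B3LYP-D3(BJ)/def2-SVP, in electronic energy in the gas phase, lowers the barrier, counted from the separated molecules, by 1.7 kcal/mol.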